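Notes on the tert-butyl cyclobutanone. What the forecaster could see: the structures, the bonds that change, the level and the medium. What it could not see: any number of the calculation. Start from the drawing, `CC(C)(C)[C@@H:1]1[CH2:6][C:5](=O)[CH2:4]1`.

The ring has four atoms: C1, C6, C5 and C4. C1 carries the tert-butyl group and one hydrogen, C5 is the carbonyl carbon, and C4 and C6 are the methylene carbons on either side of it. Two ring bonds break, C6-C1 and C4-C5. C6-C5 gains double-bond character in the ketene, `C=C=O`, and C1-C4 rises to a double bond in the alkene, `C=CC(C)(C)C`.

The step drawn here, read from left to right, is a [2+2] cycloreversion of a cyclobutanone to a ketene and an alkene.

The forecaster reasoned from the opposite direction of the same step. It thought of C5 as the electrophilic center of the ketene to be. It reasoned that C4-C5 would be the bond made soonest and most strongly in that direction. C4-C5 should therefore linger and stay fairly short at the transition state. C6-C1 was thought to be far advanced in breaking at that point. The forecaster argued that the tert-butyl group on C1 would stabilize whatever positive or radical character might develop there as C6-C1 lengthened. The forecaster concluded that C6-C1 would be much longer than C4-C5. For the barrier, the forecaster reasoned that two carbon-carbon sigma bonds must go while the developing pi bonds would pay back only part of that cost at the saddle point. The forecaster judged the alkene and ketene to be of comparable stability to the ring once entropy was counted, and it expected the transition state roughly midway.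

Now to the calculation, geometry before energy. Take C6-C1, the bond to the carbon with the tert-butyl group. The path starts with C6-C1 at 1.56 Å at the reactant end of the path, and the saddle point has C6-C1 at 2.61 Å at the transition state. The forecast of 2.35 Å for C6-C1 is 0.26 Å shorter than the calculated value.

Then C4-C5, the bond to the carbonyl carbon. The optimised structure has C4-C5 at 1.53 Å at the reactant end of the path, and the saddle point has C4-C5 at 1.73 Å at the transition state. The forecast of 1.85 Å for C4-C5 is 0.12 Å longer than the calculated value and counts as a hit.

What does the motion at the saddle point look like? The computed structure has a single imaginary frequency of 372i cm-1. C6-C1 makes up 34% of the stretching of the two breaking bonds in the imaginary mode, and C4-C5 makes up 66% of the stretching of the two breaking bonds in the imaginary mode.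

Now the bonding. By bond order is meant the Wiberg bond order in the IAO basis, by charge the IAO charge, at B3LYP-D3(BJ)/def2-SVP. The two breaking bonds show a C6-C1 bond order of 0.29 at the transition state and a C4-C5 bond order of 0.63. The remaining two ring bonds show a C6-C5 bond order of 1.42 and a C1-C4 bond order of 1.28. How far has each breaking bond come? C6-C1 has covered 71% of the way to its product bond order, and C4-C5 has covered 34% of the way to its product bond order. On average the two breaking bonds stand at 53% of their change in bond order. As to the position of the saddle point along the path, the blind forecast that the transition state would be central holds: this is a central transition state. The calculation also has a synchronicity of 0.65 at the transition state, and the path has a single stage.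

How high does the path go, and where does it end? The level is B3LYP-D3(BJ)/def2-TZVP//B3LYP-D3(BJ)/def2-SVP in the gas phase and the energies are given in free energy (low modes after Grimme, 1 M), unless something else is named; a barrier is counted from the minimum at the reactant end of the path. For the step as a whole, the calculation has a reaction energy of 11.1 kcal/mol in free energy (low modes after Grimme, 1 M) between the minima at the two ends of the path at B3LYP-D3(BJ)/def2-TZVP//B3LYP-D3(BJ)/def2-SVP in the gas phase. At this level and between these minima, the alkene and ketene lie higher relative to the ring than the forecaster's guess of comparable stability suggested. The climb itself comes out as a 43.8 kcal/mol barrier in free energy (low modes after Grimme, 1 M) above the minimum at the reactant end of the path at B3LYP-D3(BJ)/def2-TZVP//B3LYP-D3(BJ)/def2-SVP in the gas phase. The blind forecast of 56.0 kcal/mol for the barrier in free energy (low modes after Grimme, 1 M) above the minimum at the reactant end of the path at B3LYP-D3(BJ)/def2-TZVP//B3LYP-D3(BJ)/def2-SVP in the gas phase lies 12.2 kcal/mol over the calculated value.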